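Notes to self on the hydrogen shift `C[C:7](C)=[NH+:8][C-:1]=[CH2:3]>>C[CH:7](C)[NH:8][C:1]#[CH:3]`. The forecaster could see the two drawn structures, the list of changing bonds, the level and the medium. It could see no length, no bond order and no energy from the calculation.

What the drawings say. The reactant `C[C:7](C)=[NH+:8][C-:1]=[CH2:3]` carries a formal negative charge on C1 and a formal positive charge on N8. C1 is double-bonded to the terminal carbon C3, and N8 is double-bonded to C7, which bears two methyl groups. In the product `C[CH:7](C)[NH:8][C:1]#[CH:3]` there are no formal charges. C3-H3 breaks and C7-H3 forms. C1-C3 goes from a drawn double bond to a triple bond, and C7-N8 drops to a single bond. The reacting atoms H3, C3, C1, N8 and C7 make a ring of five atoms at the transition state.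

Now the forecast. The forecaster pictured H3 arriving at C7 as a hydride, with the charge on nitrogen quenched and the lone pair on C1 becoming a new pi bond. It reasoned that the two methyl groups would make C7 harder to reach and somewhat poorer at accepting the hydrogen. The forecaster argued that the small ring should bend the carbon-hydrogen-carbon arrangement away from linear, and that this should cost energy. It expected a strong drive from charge-separated reactant to neutral product, so that the barrier should be held down only in part. From the same drive the forecaster inferred an early transition state, in which the breaking bond would be little stretched and the forming bond would still be long.

The RGD1 data set gives the saddle point and the energies: electronic energies at B3LYP-D3/TZVP in the gas phase, each side as the set optimised it. Ours, on the set's geometries, are the bond orders (Wiberg, IAO basis) and the IAO charges, at B3LYP-D3(BJ)/def2-SVP. The set assigned the saddle point to this reaction with a trained classifier, and it reports no path followed from it at a DFT level. In the set the step runs the other way round, from the side told here as the product; the barrier at the set's level is counted from the set's own energies of the saddle point and of the side told here as the reactant.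

Geometry comes next in these notes. At the breaking bond the optimised saddle point has a C3-H3 distance of 1.38 Å at the transition state; the forecast of 1.32 Å for C3-H3 was 0.06 Å too short, which counts as a hit. At the forming bond it has a C7-H3 distance of 1.54 Å. On that second distance, the forecast of 1.50 Å for C7-H3 was 0.04 Å too short, which counts as a hit.

The bond orders give the shares of change: C3-H3 has made 46% of its change in bond order, and C7-H3 has made 45% of its change in bond order. C3-H3 and C7-H3 are about equally far along at the transition state. As to where the saddle point sits between the two sides, the blind forecast that the transition state would be early does not hold: the saddle point is central.

Energies. The step comes with a reaction energy of -22.4 kcal/mol. For the way back the data set's energies give a 62.1 kcal/mol reverse barrier above the product. In the forward direction the calculation finds a 39.6 kcal/mol barrier above the reactant. The blind forecast of 28.0 kcal/mol for the barrier was 11.6 kcal/mol too low.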